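Start at the reactant end of the path, and trust only what the drawing shows. The reaction as drawn is `COC(=O)[N-:8][N+:7](C)=[CH2:4].C/[CH:3]=[CH:2]/CO>>COC(=O)[N:8]1[N:7](C)[CH2:4][C@@H:3](C)[C@@H:2]1CO`. As drawn, from left to right, this step is a 1,3-dipolar cycloaddition of an azomethine imine to an alkene.

Take the dipole, `COC(=O)[N-:8][N+:7](C)=[CH2:4]`, and check it atom by atom. N7 carries the formal positive charge, a methyl group and a double bond to the methylene carbon C4. N8 carries the formal negative charge and the methoxycarbonyl group. Now the alkene, `C/[CH:3]=[CH:2]/CO`. C3 carries a methyl group, C2 carries a hydroxymethyl group, and a double bond joins C3 to C2.

Which end meets which? The drawn product `COC(=O)[N:8]1[N:7](C)[CH2:4][C@@H:3](C)[C@@H:2]1CO` settles it: C4 is joined to C3, and N8 is joined to C2. The new bonds are C4-C3 and N8-C2. Does any atom leave? None does. C4-N7 drops to a single bond, and C3-C2 drops to a single bond. The product holds a five-membered ring. Its ring members are N8, N7, C4, C3 and C2.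

The drawing holds no energy and no distance. The calculation has to supply those, and its transition state has the endo shape. Unless something else is named, an energy here is an electronic energy at B3LYP-D3(BJ)/def2-SVP in the gas phase and a barrier is counted from the complex of the two partners. Also, by bond order is meant the Wiberg bond order in the IAO basis.

Where does the transition state lie? The transition state lies at 38% of the stretch of the path in which the bonds change.

Check C4-C3 and N8-C2 at that place: how long are they, what are their bond orders, and where does the energy stand? Once 38% of the stretch of the path in which the bonds change lies behind, the electronic energy at B3LYP-D3(BJ)/def2-SVP in the gas phase has come to 8.1 kcal/mol above the complex of the two partners; C4-C3 measures 2.27 Å (bond order 0.31), N8-C2 measures 2.37 Å (0.21).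

How high is the barrier? The calculation finds a barrier that comes to 8.1 kcal/mol above the complex of the two partners, in electronic energy at B3LYP-D3(BJ)/def2-SVP in the gas phase. Beside it stands a barrier that comes to 11.1 kcal/mol above the complex of the two partners, in electronic energy at ωB97M-V/def2-TZVP//B3LYP-D3(BJ)/def2-SVP in the gas phase.

How far have the forming bonds come at the transition state? Early or late is judged here by the bond orders: on average the two forming bonds have come 27% of their way at the transition state (early under 40%, late over 60%), which makes it early; the place on the way, in per cent of the stretch, is a second measure. The path has a single stage.

A sceptic wants a second look at the same atoms. What do C4-C3 and N8-C2 show at a point on the far side of the transition state? Once 74% of the stretch of the path in which the bonds change lies behind, the electronic energy at B3LYP-D3(BJ)/def2-SVP in the gas phase has come to 10.0 kcal/mol below the complex of the two partners; C4-C3 measures 1.66 Å (bond order 0.87), N8-C2 measures 2.03 Å (0.60).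

The point at 74% of that stretch is not the path's end: its energy stands 33.3 kcal/mol above the minimum at the product end of the path. For the step as drawn, the calculation gives a reaction energy of -43.3 kcal/mol between the minima at the two ends of the path, in electronic energy at B3LYP-D3(BJ)/def2-SVP in the gas phase.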